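Start from the labels in `C[Si](C)(C)[C:5]1=[C:3](C)[N:9](C)[C:4](=[O:1])[C:7]1=O>>C[Si](C)(C)[C:5](/[C:3](C)=[N:9]/C)=[C:7]=O.[C-:4]#[O+:1]`: the bonds to be broken are N9-C4 and C4-C7, both at C4, and no two atoms that were apart become bonded.

The step drawn here, read from left to right, is a loss of carbon monoxide from a pyrrole-2,3-dione to an imidoylketene.

The reactant `C[C:3]1=[C:5]([Si](C)(C)C)[C:7](=O)[C:4](=[O:1])[N:9]1C` is a five-membered ring of C5, C3, N9, C4 and C7, with one nitrogen and four carbons. C5 and C3 are joined by the ring's one carbon-carbon double bond. C5 carries the trimethylsilyl group, a silicon atom with three methyl groups, and C3 carries a methyl group. N9, the ring nitrogen, carries a further methyl group, and no ring atom carries a hydrogen. C4 and C7 are neighbouring carbonyl carbons. C4 has its double bond to O1 and is bonded to N9, so that stretch of the ring is an amide link. C7 has its double bond to the unlabelled oxygen and is bonded to C5.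

Breaking N9-C4 and C4-C7 opens the ring and takes C4 out of it with O1 attached. That pair leaves as the second product, `[C-:4]#[O+:1]`, where C4-O1 is the triple bond of carbon monoxide, drawn with a formal minus charge on C4 and a formal plus charge on O1. The remaining open chain is `C/[N:9]=[C:3](\C)[C:5](=[C:7]=O)[Si](C)(C)C`. In it, N9-C3 rises to a double bond, which makes an imine unit with a methyl group on each of its two atoms. C7-C5 rises to a double bond, which gives C7 double bonds on both sides, the ketene unit. C5-C3 drops to a single bond, and C5 now bears the trimethylsilyl group, the imine carbon C3 and the double bond to C7.

Both barriers count from the reactant at its lowest located minimum, at B3LYP-D3(BJ)/def2-SVP in the gas phase, with geometries and harmonic frequencies of that level; in this class one molecule passes through the saddle point.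

Zero-point energy is what a molecule's vibrations keep at absolute zero; a barrier takes in its change from starting point to saddle point.

This reaction's barrier: 46.2 kcal/mol in electronic energy, 43.0 kcal/mol with zero-point energy; the correction is -3.2 kcal/mol.

176 reactions counted for the class: a median correction of -3.5 kcal/mol, four in five between -3.7 kcal/mol and -3.2 kcal/mol.

A margin of 0.3 kcal/mol around the electronic barrier less 3.5 kcal/mol took in at least four in five of these reactions: keep it for a further reaction.

Here: 42.7 kcal/mol with the median correction, 43.0 kcal/mol by the calculation: 0.3 kcal/mol apart, inside the margin.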